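The forecaster could see the structures and the list of bonds that change; it could see no energy, no distance and no charge from the calculation. The step as drawn is `C[CH2:5][c:7]1[n:1][o:3][c:9](=O)[o:2]1>>C[CH2:5][N:1]=[C:7]=[O:2].O=[C:9]=[O:3]`. As drawn, from left to right, this step is a loss of carbon dioxide from a dioxazolone to an isocyanate (the Lossen type).

The reactant is a five-membered ring with an ethyl group on one ring carbon and an exocyclic oxygen on the other. Its ring runs C7, N1, O3, C9, O2 and back to C7. C5 is the methylene carbon of the ethyl group and is bonded to C7. Reading the two sides against each other, C5-N1 forms, and C5-C7, N1-O3 and C9-O2 break. C7-O2 rises to a double bond in the isocyanate, and O3-C9 rises to a double bond in carbon dioxide. What has to be known is how far each of these has moved at the saddle point, and how high that saddle point lies.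

The forecaster reasoned that N1-O3 would be the weakest link of the ring. It reasoned that the stretch of N1-O3 and the shift of C5 would be coupled. The forecaster expected N1-O3 to be clearly elongated and still not gone at the saddle point. The forecaster pictured C5 bridging C7 and N1, with C5-N1 still long. The forecaster judged that the saddle point would lie near the middle of the path, since bond breaking would be advanced and the migration only partly done. It expected the height of the barrier to come from three bonds weakening at once.

How close has C5 come to N1? The product end has a C5-N1 distance of 1.44 Å at the product end of the path, and the saddle point has a C5-N1 distance of 2.21 Å at the transition state. The forecast of 2.15 Å for C5-N1 was 0.06 Å too short, which counts as a hit.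

How stretched is the bond between nitrogen and oxygen? The ring begins with an N1-O3 distance of 1.41 Å at the reactant end of the path, and the saddle point has an N1-O3 distance of 1.93 Å at the transition state. The forecast of 1.80 Å for N1-O3 was 0.13 Å too short, which counts as a hit.

Two breaking bonds remain to be asked about. The remaining ring bond shows a C9-O2 distance of 1.38 Å at the reactant end of the path and a C9-O2 distance of 2.20 Å at the transition state. The bond from the ethyl group to the ring shows a C5-C7 distance of 1.48 Å at the reactant end of the path and a C5-C7 distance of 1.57 Å at the transition state.

Distances alone leave open how much bond remains. The charges are IAO charges and the bond orders are of Wiberg's kind, in the IAO basis, at B3LYP-D3(BJ)/def2-SVP. The saddle point carries C5-N1 with a bond order of 0.15 at the transition state and C5-C7 with a bond order of 0.82. The bond order of N1-O3 at the transition state, 0.34, is smaller than that of C5-C7, 0.82, and the bond order of C9-O2 at the transition state, 0.17, is smaller than that of N1-O3, 0.34. The two bonds on their way to being double carry C7-O2 with a bond order of 1.53 at the transition state and O3-C9 with a bond order of 1.69.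

How far has each bond come on its own scale? N1-O3 has made 65% of its change in bond order, and C9-O2 has made 83% of its change in bond order. C5-N1 has made 14% of its change in bond order, and C5-C7 has made 20% of its change in bond order. On average the four forming and breaking bonds stand at 46% of their change in bond order. The blind forecast that the transition state would be central holds: the saddle point is central.

Is this structure a genuine saddle point, and which bonds carry the motion across it? The optimised structure has a single imaginary frequency of 404i cm-1. N1-O3 makes up 46% of the stretching of the four forming and breaking bonds in the imaginary mode, and C9-O2 makes up 37% of the stretching of the four forming and breaking bonds in the imaginary mode. C5-N1 makes up 15% of the stretching of the four forming and breaking bonds in the imaginary mode, and C5-C7 makes up 3% of the stretching of the four forming and breaking bonds in the imaginary mode. Does anything lie between the two ends? The path runs in one stage.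

What happens to the charge on the ring oxygens? The calculation assigns O2 with a charge of -0.30 e at the reactant end of the path and O2 with a charge of -0.48 e at the transition state. The other ring oxygen has O3 with a charge of -0.22 e at the reactant end of the path and O3 with a charge of -0.30 e at the transition state.

Energy remains to be asked about, and its terms have to be fixed. Energies are given in free energy (harmonic, 1 atm) at ωB97M-V/def2-TZVP//B3LYP-D3(BJ)/def2-SVP in the gas phase, unless something else is named, and a barrier is counted from the minimum at the reactant end of the path. What does the whole step come to? The answer is a reaction energy in free energy (harmonic, 1 atm) between the minima at the two ends of the path at ωB97M-V/def2-TZVP//B3LYP-D3(BJ)/def2-SVP in the gas phase that comes to -45.4 kcal/mol.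

Does a continuum medium move the climb? Going from the gas phase to the SMD (solvation model based on density) continuum model of acetonitrile at B3LYP-D3(BJ)/def2-SVP, in electronic energy, raises the barrier, counted from the reactant at its lowest located minimum, by 1.1 kcal/mol. Going from the gas phase to the SMD (solvation model based on density) continuum model of toluene at B3LYP-D3(BJ)/def2-SVP, in electronic energy, moves the barrier, counted from the reactant at its lowest located minimum, by 0.6 kcal/mol, which counts as about the same.

How high is the climb itself, and how much hangs on the method? Keeping the structures of the saddle point and of the minima on both sides as B3LYP-D3(BJ)/def2-SVP gave them, the barrier in free energy (harmonic, 1 atm) above the minimum at the reactant end of the path in the gas phase is 34.5 kcal/mol at B3LYP-D3(BJ)/def2-SVP, 39.3 kcal/mol at M06-2X/6-311+G(d,p), 41.9 kcal/mol at M06-2X/def2-TZVP, 38.8 kcal/mol at ωB97X-D/def2-TZVP and 38.0 kcal/mol at ωB97M-V/def2-TZVP. The blind forecast of 37.0 kcal/mol for the barrier in free energy (harmonic, 1 atm) above the minimum at the reactant end of the path at ωB97M-V/def2-TZVP//B3LYP-D3(BJ)/def2-SVP in the gas phase was 1.0 kcal/mol too low, which counts as a hit.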